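A: Take the groups in turn in `[CH:6](COc1c(ccc(C2=NN(C3CCCCCC3)C(=O)[C@H]3[C@@H]2CC=CC3)[c:4]1)OC)=[CH2:1]>>[C@H]12C(=NN(C([C@@H]2CC=CC1)=O)C1CCCCCC1)c1ccc(c2OC[CH:6][CH2:1][c:4]12)OC`. C4 is a ring carbon with an open valence and no hydrogen. One of its ring neighbours carries the ether oxygen of the allyl group. The other carries the ring with the carbon-nitrogen double bond.

B: And the alkene?

A: C6 is bonded to the methylene next to that ether oxygen. C1 is the terminal methylene of the double bond, so the tether holds the alkene and C4 in one molecule.

B: Which bonds have to change?

A: C1-C4 forms and C1-C6 becomes single. Nothing breaks as drawn. In the product, the open valence stands on C6.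

B: Give the step its name.

A: The drawing shows a closure of a six-membered ring by an aryl radical onto an allyl group.

B: How long is the forming bond at the transition state, and how far has the double bond stretched there?

A: The optimised structure has a C1-C4 distance of 2.28 Å in the transition structure, beside C1-C6 at 1.35 Å at the saddle.

B: What do those distances stand against in the two minima?

A: For the double bond, the calculation yields a C1-C6 length of 1.32 Å at the path's start. Across the reaction it then has C1-C6 of length 1.49 Å at the product end of the path, beside C1-C4 measuring 1.51 Å in the path's last minimum.

B: Now the energies. How high is the barrier?

A: From here on, energies are gas-phase electronic energy, measured from the starting minimum. The origin of both energies and geometries is OrbMol v2, a neural network potential. This step has an 8.0 kcal/mol barrier. One initial conformer lies behind the barrier.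

B: And where does the step finish?

A: It comes out with a -34.1 kcal/mol reaction energy, between the path's two minima. The potential mimics ωB97M-V with def2-TZVPD.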